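Where between the open chain and the ring does this molecule's transition state lie? I start with the drawing, and I read it from left to right. Here is the step: `F[C:1](=[CH2:6])[N-:7][N+:2]#[C:8]c1ccccc1>>F[C:1]1=[N:7][N:2]=[C:8](c2ccccc2)[CH2:6]1`. As drawn, from left to right, this step is a 1,5-electrocyclisation of an N-vinyl nitrile imine.

I take the left side atom by atom. C1 carries the fluorine and is double-bonded to the methylene end, C6. C1 is also joined to N7, which bears the formal negative charge. N7 is joined to N2, which bears the formal positive charge. N2 is triple-bonded to C8, and C8 carries the phenyl group.

Now the right side. The product holds a five-membered ring. Its new link is C8-C6, and that is the one bond that forms. Nothing breaks. C1-C6 drops to a single bond. N7-C1 rises to a double bond. C8-N2 goes from triple to double. So the methylene end has to reach across to the carbon that bears the phenyl group.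

By bond order is meant the Wiberg bond order in the IAO basis, by charge the IAO charge, at B3LYP-D3(BJ)/def2-SVP. How long is the new link at the saddle point, and how much of its bond order is there? The optimised structure has a single imaginary frequency of 424i cm-1. I measure a C8-C6 distance of 2.41 Å at the transition state. The closed ring has a C8-C6 distance of 1.51 Å at the product end of the path. For the new link I read a C8-C6 bond order of 0.32 at the transition state. C8-C6 stands at 27% of its change in bond order. Around the rest of the ring I find an N7-C1 bond order of 1.33, a C8-N2 bond order of 2.00 and a C1-C6 bond order of 1.49. This is an early transition state. Along the path the bonds change in one stage.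

Does charge move on the two carbons that meet? The path has a charge of 0.07 e on C8 at the reactant end of the path and a charge of 0.07 e on C8 at the transition state. The methylene end has a charge of -0.44 e on C6 at the reactant end of the path and a charge of -0.43 e on C6 at the transition state.

How high is the barrier? The level is ωB97X-D/def2-SVP//B3LYP-D3(BJ)/def2-SVP in the gas phase and the energies are given in electronic energy, unless something else is named; a barrier is counted from the reactant at its lowest located minimum. The calculation gives a barrier in electronic energy above the reactant at its lowest located minimum at ωB97X-D/def2-SVP//B3LYP-D3(BJ)/def2-SVP in the gas phase that comes to 17.7 kcal/mol. Does a surrounding medium shift it? Going from the gas phase to the SMD (solvation model based on density) continuum model of acetonitrile at B3LYP-D3(BJ)/def2-SVP, in electronic energy, moves the barrier, counted from the reactant at its lowest located minimum, by 0.5 kcal/mol, which counts as about the same. Where does the step end? I arrive at a reaction energy of -45.1 kcal/mol in electronic energy between the separate, relaxed molecules of the two sides at ωB97X-D/def2-SVP//B3LYP-D3(BJ)/def2-SVP in the gas phase.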